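Two reactions to keep straight: the 3-cyanophenyl member, `C[N+:8]([B-:7](F)(F)[CH2:4][C:6](c1cccc(C#N)c1)=[CH2:3])=[CH2:2]>>C[N:8]([B:7](F)F)[CH2:2][CH2:3][C:6](c1cccc(C#N)c1)=[CH2:4]`, and the 2-chlorophenyl member, `C[N+:8]([B-:7](F)(F)[CH2:4][C:6](c1ccccc1Cl)=[CH2:3])=[CH2:2]>>C[N:8]([B:7](F)F)[CH2:2][CH2:3][C:6](c1ccccc1Cl)=[CH2:4]`.

Each of the two reactions drawn here, read from left to right, is a transfer of the allyl group from boron to the imine carbon within the adduct of an allylborane with an imine, over a ring of six, giving an aminoborane.

The one change between the two structures is the aryl group on C6: a 3-cyanophenyl ring in the 3-cyanophenyl member, a 2-chlorophenyl ring in the 2-chlorophenyl member. In the 3-cyanophenyl member the cyano group stands one atom removed from the ring carbon bonded to C6; in the 2-chlorophenyl member the chlorine stands on the ring carbon directly next to it. Each reactant is a neutral molecule with two formal charges: B7 is negative and carries two fluorines, N8 is positive and carries a methyl group and a double bond to the methylene C2. B7 and N8 are bonded to each other. B7 also holds C4, a methylene joined to C6, and C6 has a double bond to the methylene C3.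

In both reactions C3-C2 forms and C4-B7 breaks. In the same step C3-C6 drops to a single bond, C6-C4 rises to a double bond and N8-C2 drops to a single bond. C6 is an end of neither C3-C2 nor C4-B7; it stands between C3 and C4, so the aryl group sits next to both. Each product is an uncharged aminoborane: N8 carries the methyl group, B7 with its two fluorines, and C2. The chain runs on from C2 through C3 to C6, which keeps its aryl group and has a double bond to the methylene C4.

A barrier means, for both members, the height above the reactant at its lowest located minimum; no lower barrier is named where the two lie within 1.0 kcal/mol; the level B3LYP-D3(BJ)/def2-SVP and the gas phase apply to every barrier here; both kinds of energy rest on the geometries computed at B3LYP-D3(BJ)/def2-SVP, and the harmonic frequencies are computed there too; the free energies are for 298.15 K, each molecule taken as an ideal gas at 1 atm.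

The 3-cyanophenyl member's barrier stands at 4.7 kcal/mol and the 2-chlorophenyl member's at 6.2 kcal/mol in electronic energy; the gap is 1.5 kcal/mol, and the lower barrier is the 3-cyanophenyl member's.

In free energy the calculation gives 6.4 kcal/mol for the 3-cyanophenyl member and 7.3 kcal/mol for the 2-chlorophenyl member, a gap of 0.9 kcal/mol: too close to call.

With the change of the kind of energy the 3-cyanophenyl member's barrier moves by +1.7 kcal/mol and the 2-chlorophenyl member's by +1.1 kcal/mol; the 2-chlorophenyl member's barrier less the 3-cyanophenyl member's makes a gap of +1.5 kcal/mol before the change and of +0.9 kcal/mol after, a move of 0.6 kcal/mol.

Taking the counted pairs of the class together, 182 pairs of 134 reactions, the same change of the kind of energy moves a barrier by 1.6 kcal/mol in the median and a pair's gap by 0.3 kcal/mol, sizes without sign; eight of ten gaps move by 0.6 kcal/mol or less; 117 of the pairs have a gap that is called in electronic energy: in free energy the order is kept in 106 of these, turned round in none and too close to call in 11; this pair is among those counted.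

When a further pair of the class is taken up, the gap in free energy is estimated as the gap in electronic energy, plus or minus 0.6 kcal/mol in eight cases of ten; a single barrier is another matter: its median move, 1.6 kcal/mol, is at least twice the gap's, 0.3 kcal/mol; what is counted is what the change of the kind of energy does to a pair's gap, not the error of the harmonic treatment.

This pair's gap moves by 0.6 kcal/mol, within the allowance of 0.6 kcal/mol; the 3-cyanophenyl member has the lower barrier in electronic energy; in free energy the two are too close to call.

How often such an estimate holds was counted on some computed cases of the class; for further cases it may hold less often.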